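The bonds at stake stand in the labelled reaction `CCO[c:2]1nc[cH:5][n:6][n:1]1.CC(C)(F)[C:3]#[CH:8]>>CCO[c:2]1nc[cH:5][c:3](C(C)(C)F)[cH:8]1.[N:6]#[N:1]`: C2-C8 and C5-C3 form, C2-N1 and N6-C5 break. The ethoxy group is bonded to C2, and the carbon that carries the fluorine is bonded to C3. A ring with three nitrogen atoms goes in, N1 and N6 leave it as dinitrogen, and a six-membered ring with one nitrogen remains.

As drawn, from left to right, this step is a Diels-Alder reaction of a triazine or pyridazine with an alkyne in which dinitrogen leaves in the same kinetic step. From the saddle point the path followed at this level leads down to the aromatic ring and dinitrogen and passes the bicyclic adduct's geometry without stopping at a minimum.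

A careful reader asks next where this saddle point was found. The saddle point and the minima on both sides were optimised at B3LYP-D3(BJ)/def2-SVP, and each other level named here is a single point on those geometries. Two questions stay open. How high is the barrier, and how much does its figure depend on the level that gives it?

Any figure needs its convention first: unless something else is named, an energy here is an electronic energy at B3LYP-D3(BJ)/def2-SVP in the gas phase and a barrier is counted from the separated molecules. For the climb to the saddle point, the calculation gives a 19.7 kcal/mol barrier above the separated molecules, in electronic energy at B3LYP-D3(BJ)/def2-SVP in the gas phase. For the two ends of the step, it has a reaction energy that comes to -101.1 kcal/mol between the separate, relaxed molecules of the two sides, in electronic energy at B3LYP-D3(BJ)/def2-SVP in the gas phase.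

What does B3LYP/6-31G(d) say of this saddle point? This single point returns a 28.5 kcal/mol barrier above the separated molecules, in electronic energy at B3LYP/6-31G(d)//B3LYP-D3(BJ)/def2-SVP in the gas phase. The two ends of the step stand at a reaction energy that comes to -97.4 kcal/mol between the separate, relaxed molecules of the two sides, in electronic energy at B3LYP/6-31G(d)//B3LYP-D3(BJ)/def2-SVP in the gas phase. How large is the shift? In electronic energy in the gas phase, the change from B3LYP-D3(BJ)/def2-SVP to B3LYP/6-31G(d)//B3LYP-D3(BJ)/def2-SVP raises the barrier, counted from the separated molecules, by 8.8 kcal/mol.

The next functional to question is M06-2X, at M06-2X/6-31G(d). Here the calculation yields a 19.3 kcal/mol barrier above the separated molecules, in electronic energy at M06-2X/6-31G(d)//B3LYP-D3(BJ)/def2-SVP in the gas phase. For the ends of the step, there is a reaction energy that comes to -103.6 kcal/mol between the separate, relaxed molecules of the two sides, in electronic energy at M06-2X/6-31G(d)//B3LYP-D3(BJ)/def2-SVP in the gas phase. And the shift? In electronic energy in the gas phase, the change from B3LYP-D3(BJ)/def2-SVP to M06-2X/6-31G(d)//B3LYP-D3(BJ)/def2-SVP moves the barrier, counted from the separated molecules, by 0.4 kcal/mol: the two values count as about the same.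

Two levels remain, one basis set after the other. What does ωB97X-D/def2-SVP return? Its single point comes to a 22.4 kcal/mol barrier above the separated molecules, in electronic energy at ωB97X-D/def2-SVP//B3LYP-D3(BJ)/def2-SVP in the gas phase, and the ends of the step stand at a reaction energy that comes to -103.3 kcal/mol between the separate, relaxed molecules of the two sides, in electronic energy at ωB97X-D/def2-SVP//B3LYP-D3(BJ)/def2-SVP in the gas phase. What is the shift here? In electronic energy in the gas phase, the change from B3LYP-D3(BJ)/def2-SVP to ωB97X-D/def2-SVP//B3LYP-D3(BJ)/def2-SVP raises the barrier, counted from the separated molecules, by 2.7 kcal/mol.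

That leaves ωB97X-D/6-311+G(d,p). The computed figure is a 24.6 kcal/mol barrier above the separated molecules, in electronic energy at ωB97X-D/6-311+G(d,p)//B3LYP-D3(BJ)/def2-SVP in the gas phase. For the ends of the step, this single point has a reaction energy that comes to -102.1 kcal/mol between the separate, relaxed molecules of the two sides, in electronic energy at ωB97X-D/6-311+G(d,p)//B3LYP-D3(BJ)/def2-SVP in the gas phase. One last check concerns the shift: in electronic energy in the gas phase, the change from B3LYP-D3(BJ)/def2-SVP to ωB97X-D/6-311+G(d,p)//B3LYP-D3(BJ)/def2-SVP raises the barrier, counted from the separated molecules, by 4.9 kcal/mol.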